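Two bonds concern you in this step: `c1(cc2cnc(nc2cc1)Nc1c(cc(C)[c:5]c1N(C(=O)C=C)C[CH:8]=[CH2:9])C)-c1c(c(cc(OC)c1Cl)OC)Cl>>C=CC(N1c2[c:5](c(C)cc(c2Nc2nc3ccc(cc3cn2)-c2c(c(OC)cc(OC)c2Cl)Cl)C)[CH2:9][CH:8]C1)=O`. C9-C5 forms, and C9-C8 becomes a single bond; nothing breaks as drawn. The change drawn is an attack of an aryl radical on an allyl group that closes a six-membered ring. What sits on the reacting atoms? C5 is a ring carbon with an open valence and no hydrogen. Its ring neighbours are the carbon that bears the amide nitrogen and a carbon that bears a methyl group. C8 and C9 form the alkene of the allyl group, with C9 as its methylene terminus, and C8 is joined through a methylene to that same nitrogen. The nitrogen also bears an acryloyl group, and the drawing leaves that group untouched. Count the new ring in the product: six atoms, with the nitrogen and two carbons of the aromatic ring among them. In the product, C8 carries the radical centre.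

Now the transition state. How long is C9-C5 there, and how long is C9-C8? Your reference is C9-C8 at 1.32 Å at the reactant end. The computation shows C9-C5 at 2.29 Å in the transition structure, beside a C9-C8 distance of 1.35 Å at the saddle point. Next comes C9-C5 at 1.51 Å at the path's product end, with C9-C8 measuring 1.49 Å at the product end of the path.

How high does the barrier lie? For the energies, gas-phase free energy (298 K and 1 atm, Grimme's treatment of low modes) is meant, counted from the starting minimum. Both energies and geometries were computed with a neural network potential, OrbMol v2. This step has a 7.2 kcal/mol barrier. And where does it finish? The step comes with a -36.9 kcal/mol reaction energy from one end of the path to the other. The path was followed from a single starting conformer. The potential was fitted to ωB97M-V with def2-TZVPD.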